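`CC(C)/[CH:7]=[S+:5]/[O-:2].C/[CH:6]=[CH:4]/C(F)(F)F`

Both reactions start from the same sulfine, `CC(C)/[CH:7]=[S+:5]/[O-:2]`, in which C7 carries an isopropyl group and a double bond to S5, and S5 carries O2, drawn with a formal positive charge on sulfur and a formal negative charge on oxygen. The alkene partner has a methyl group on C6 and the group that varies on C4: a trifluoromethyl group in `C/[CH:6]=[CH:4]/C(F)(F)F` and a 2-furyl ring in `C/[CH:6]=[CH:4]/c1ccco1`. Two bonds form, C7-C6 and O2-C4, and a ring of five atoms closes, so the varied group stands directly on an atom that gains a bond.

From the structures the forecaster reasoned that a conjugating furyl ring on C4 would raise the highest occupied orbital of the alkene and lower its lowest empty one. It reasoned that the orbital gap should shrink in either direction of electron flow. The forecaster expected the furyl ring to delocalize any charge developing at C4, too. The trifluoromethyl group was thought to act through induction alone. It should lower both orbitals without narrowing the gap between them. The forecaster concluded that conjugation should outweigh inductive withdrawal and that the 2-furyl member would have the lower barrier, and it guessed a margin as well.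

What follows is electronic energy at ωB97M-V/def2-TZVP on geometries from B3LYP-D3(BJ)/def2-SVP in the gas phase wherever nothing else is named, with each barrier counted from the separated molecules. The blind forecast that the 2-furyl member would have the lower barrier holds: the barrier in electronic energy above the separated molecules at ωB97M-V/def2-TZVP//B3LYP-D3(BJ)/def2-SVP in the gas phase for the trifluoromethyl member, 21.7 kcal/mol, is higher than that for the 2-furyl member, 18.4 kcal/mol. On the size of the separation, the blind forecast of 2.5 kcal/mol for the gap by which the 2-furyl member would lie below the other, both barriers taken in electronic energy above the separated molecules at ωB97M-V/def2-TZVP//B3LYP-D3(BJ)/def2-SVP in the gas phase, came out 0.8 kcal/mol too small, which counts as a hit. With the 2-furyl group in place of the trifluoromethyl group on C4, the barrier in electronic energy above the separated molecules at ωB97M-V/def2-TZVP//B3LYP-D3(BJ)/def2-SVP in the gas phase of the 2-furyl member lies 3.3 kcal/mol below that of the trifluoromethyl member.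

What do the two transition states look like? Both are endo, and in each the reacting atoms form a ring of five atoms. Endo and exo go by the alkene's methyl group here, and not by its trifluoromethyl or aryl group. Charges are IAO charges and bond orders are Wiberg bond orders in the IAO basis, at B3LYP-D3(BJ)/def2-SVP. The varied group stands on C4, and the bond to examine at that atom is O2-C4. For this bond, the share of its change in bond order that O2-C4 has made at the transition state of the 2-furyl member, 23%, is smaller than that at the transition state of the trifluoromethyl member, 35%. The other new bond joins the two carbon termini: C7-C6 stands at 41% of its change in bond order at the transition state of the trifluoromethyl member, and C7-C6 stands at 46% of its change in bond order at the transition state of the 2-furyl member. Within the 2-furyl member, at the transition state of the 2-furyl member, O2-C4 is less advanced than C7-C6. Along the reaction path, the transition state is early in both members.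

Each step ends in a ring product, `CC(C)[C@H]1SO[C@H](C(F)(F)F)[C@H]1C` for the trifluoromethyl member and `CC(C)[C@@H]1SO[C@@H](c2ccco2)[C@@H]1C` for the 2-furyl member. For the whole step, the reaction energy in electronic energy between the separate, relaxed molecules of the two sides at ωB97M-V/def2-TZVP//B3LYP-D3(BJ)/def2-SVP in the gas phase for the 2-furyl member, -32.0 kcal/mol, is higher than that for the trifluoromethyl member, -33.4 kcal/mol. A second pair of barriers comes from the method used for the geometries: the barrier in electronic energy above the separated molecules at B3LYP-D3(BJ)/def2-SVP in the gas phase for the 2-furyl member, 6.3 kcal/mol, is lower than that for the trifluoromethyl member, 9.6 kcal/mol.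

Now the charges on the atoms of the forming ring. On the three carbon atoms, the two members are about the same in the charge on C7, the charge on C6 and the charge on C4, all at the transition state. On the oxygen terminus, the charge on O2 at the transition state of the 2-furyl member, -0.75 e, is more negative than that at the transition state of the trifluoromethyl member, -0.69 e.

Does the barrier go along with the charge on O2 at the transition state?

In this pair the lower barrier in electronic energy above the separated molecules at ωB97M-V/def2-TZVP//B3LYP-D3(BJ)/def2-SVP in the gas phase goes with the more negative charge on O2 at the transition state.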